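Trust nothing that cannot be read off the structures. The reaction, from the reactant end of the path, is `C[C:3](=[C:2](N)[NH2:5])/[CH:1]=[C:9](\C)O>>[H]/[N:5]=[C:2](\N)[C:3]1(C)[CH2:1][C:9]1(C)O`. Take the left side atom by atom. C3 carries a methyl group and is double-bonded to C2. C2 bears two amino groups, and one of them is the N5 group, with H5 on it. C3 is also joined to C1, and C1 is double-bonded to C9, which carries a methyl group and a hydroxyl group. Now check the right side. C3, C1 and C9 make a three-membered ring, C1 carries the former H5, and N5 is double-bonded to C2. So two bonds must form, C9-C3 and C1-H5, and one must break, N5-H5. C2-N5 rises to a double bond, while C2-C3 and C9-C1 each drop to a single bond. The methyl groups, the hydroxyl group and the other amino group stand on neither list of changes.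

Two conventions apply from here on. To begin with, unless something else is named, an energy here is an electronic energy at B3LYP-D3(BJ)/def2-SVP in the gas phase, and a barrier is counted from the minimum at the reactant end of the path. Likewise, by bond order is meant the Wiberg bond order in the IAO basis.

Look at H5 and its two neighbours, and at the gap between C9 and C3. How far is H5 from C1, how far is C9 from C3, and how firm is N5-H5? 1% into the stretch of the path in which the bonds change, the electronic energy at B3LYP-D3(BJ)/def2-SVP in the gas phase stands at 38.7 kcal/mol above the minimum at the reactant end of the path; C1-H5 is 2.33 Å long (bond order 0.03), C9-C3 is 2.20 Å long (0.10), N5-H5 is 1.02 Å long (0.88).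

Where does the transition state lie? The transition state comes at 53% of the stretch of the path in which the bonds change. Judged by how far the bond changes have come, the transition state is early. How high is that saddle point? The climb comes out as a 50.6 kcal/mol barrier in electronic energy above the minimum at the reactant end of the path at B3LYP-D3(BJ)/def2-SVP in the gas phase. A sceptic asks for a second opinion, and it is a 51.7 kcal/mol barrier in electronic energy above the minimum at the reactant end of the path at ωB97M-V/def2-TZVP//B3LYP-D3(BJ)/def2-SVP in the gas phase.

At that saddle point, which has come further, C9-C3 or C1-H5? At the transition state, C1-H5 is less advanced than C9-C3. And C9-C3 against N5-H5? At the transition state, N5-H5 is less advanced than C9-C3. The path runs in one stage. Do the bonds change together or one after the other? Along the path C1-H5 lags behind C9-C3, and along the path C9-C3 changes before N5-H5. What of the two bonds that share H5? Along the path N5-H5 and C1-H5 change together.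

What do C1-H5, C9-C3 and N5-H5 show on the product side of the saddle point? 98% into the stretch of the path in which the bonds change, the electronic energy at B3LYP-D3(BJ)/def2-SVP in the gas phase stands at 13.7 kcal/mol above the minimum at the reactant end of the path; C1-H5 is 1.10 Å long (bond order 0.88), C9-C3 is 1.60 Å long (0.84), N5-H5 is 1.90 Å long (0.05). The point at 98% of that stretch is not the path's end: its energy stands 9.4 kcal/mol above the minimum at the product end of the path. The calculation gives a 4.3 kcal/mol reaction energy in electronic energy between the minima at the two ends of the path at B3LYP-D3(BJ)/def2-SVP in the gas phase.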